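In which ring of atoms do the bonds change? The reaction as drawn holds the answer: `Cl[C:5]#[N+:8][O-:2].COC(=O)[C:9]#[C:7]C(F)(F)F>>COC(=O)[c:9]1[o:2][n:8][c:5](Cl)[c:7]1C(F)(F)F`. As drawn, from left to right, this step is a 1,3-dipolar cycloaddition of a nitrile oxide to an alkyne. At the saddle point the reacting atoms C5, N8, O2, C9 and C7 form a ring of five atoms, and every bond that changes lies on that ring.

What does the first molecule bring to that ring? The nitrile oxide `[O-:2][N+:8]#[C:5]Cl` is a chain of four atoms: chlorine, C5, N8 and O2. C5 bears the chlorine and is joined to N8 by a triple bond. N8 carries a formal positive charge and is joined by a single bond to O2, which carries a formal negative charge. C5 and O2 stand at the two ends of the three reacting atoms of this molecule.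

What does the second molecule bring? The alkyne `COC(=O)[C:9]#[C:7]C(F)(F)F` has its triple bond between C9 and C7. C9 bears the methyl ester group, attached through its carbonyl carbon, and C7 bears the trifluoromethyl group. Each alkyne carbon carries one substituent and no hydrogen.

Which end meets which? C5 pairs with C7, the carbon that bears the trifluoromethyl group, and O2 pairs with C9, the carbon that bears the ester group. Two bonds form: C5-C7 forms between two carbons, and O2-C9 forms between oxygen and carbon.

What becomes of the bonds already there? None of them breaks. C5-N8 is drawn as a triple bond in the nitrile oxide and as a bond of the new ring in the product. C7-C9 is drawn as a triple bond in the alkyne and as a bond of the new ring in the product. N8-O2 keeps its two atoms joined.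

What is new in the product? In `COC(=O)[c:9]1[o:2][n:8][c:5](Cl)[c:7]1C(F)(F)F` the new ring holds oxygen and nitrogen side by side, and the formal charges on N8 and O2 are gone. Chlorine remains on C5, the trifluoromethyl group on C7 and the ester group on C9.

Counted from the separated molecules; in this class two molecules meet at the saddle point; all at B3LYP-D3(BJ)/def2-SVP, geometries and harmonic frequencies too, as ideal gases at 298.15 K and 1 atm each. From electronic to Gibbs free energy a barrier adds three changes: zero-point energy, thermal enthalpy, and entropy times minus the temperature. A correction of +15.6 kcal/mol leads from 2.7 kcal/mol in electronic energy to 18.3 kcal/mol in free energy. By itself the entropy term is +15.8 kcal/mol: two molecules that moved freely are one unit at the saddle point, and that motion is now vibration. 118 reactions counted for the class: a median correction of +13.4 kcal/mol, four in five between +11.8 kcal/mol and +15.2 kcal/mol; here it lies over that range. What to try on a further reaction of the class: add 13.4 kcal/mol, allow a margin of 1.8 kcal/mol; at least four cases in five stayed inside that. This reaction's own sum, 16.1 kcal/mol, misses the computed 18.3 kcal/mol by 2.2 kcal/mol: outside the margin.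

How often such an estimate holds was counted on some computed cases of the class; for further cases it may hold less often.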